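How high is the barrier for `C[Si](C)(C)C[N:4]=[N+:3]=[N-:8].O=[N+]([O-])[CH:6]=[CH2:1]>>C[Si](C)(C)C[N:4]1[N:3]=[N:8][C@H:6]([N+](=O)[O-])[CH2:1]1`, how long are the two forming bonds at the transition state, and what does that transition state look like?

Seeing the two structures, the forecaster thought of the nitro group, which should leave the alkene strongly electron poor. Keep that thought in hand while we read the drawing together. As drawn, from left to right, this step is a 1,3-dipolar cycloaddition of an azide to an alkene. Partner A is `C[Si](C)(C)C[N:4]=[N+:3]=[N-:8]`, which bears N3, N4 and N8, and partner B is `[CH2:1]=[CH:6][N+](=O)[O-]`, which bears C1 and C6.

Now read the labels with care. In partner A, N4 carries the trimethylsilylmethyl group through its methylene carbon, N3 is the middle nitrogen of the azide, and N8 is the terminal nitrogen. In partner B, C6 bears the nitro group and C1 is the unsubstituted end of the double bond. Two bonds form, N4-C1 and N8-C6, and C1-C6 and N3-N4 each drop to a single bond. The product is a five-membered ring of three nitrogens and two carbons, with the nitro group on a ring carbon.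

Here is how the forecast went on from there. The forecaster reasoned that C1 would be the more electrophilic carbon. It reasoned that N4 could engage C1 directly with its lone pair. The forecaster expected N4-C1 to be the shorter of the two forming bonds, and it judged that both would stand at ordinary cycloaddition distances. For the height of the pass, the forecaster expected an electronic barrier of moderate size. It reasoned that the loss of translational and rotational freedom should add an entropic penalty to the free-energy barrier. That leaves the look of the transition state. The forecaster judged that the transition state would be central.

Now let us go to the calculation, one question at a time. The level is ωB97M-V/def2-TZVP//B3LYP-D3(BJ)/def2-SVP in the gas phase, the energies are given in free energy (harmonic, 1 atm) and a barrier is counted from the separated molecules, unless something else is named. Start with the shape of the route: the path runs in one stage. The saddle point on that route has a single imaginary frequency of 415i cm-1. How high does it stand? The barrier in free energy (harmonic, 1 atm) above the separated molecules in the gas phase, always with the saddle point and the minima on both sides as optimised at B3LYP-D3(BJ)/def2-SVP, comes to 20.9 kcal/mol at B3LYP-D3(BJ)/def2-SVP, 29.0 kcal/mol at B3LYP/6-31G(d), 20.7 kcal/mol at B3LYP-D3(BJ)/6-31G(d), 26.3 kcal/mol at B3LYP-D3(BJ)/def2-TZVP and 27.8 kcal/mol at ωB97M-V/def2-TZVP. The blind forecast of 27.0 kcal/mol for the barrier in free energy (harmonic, 1 atm) above the separated molecules at ωB97M-V/def2-TZVP//B3LYP-D3(BJ)/def2-SVP in the gas phase turned out 0.8 kcal/mol too low, which counts as a hit. The step as a whole comes with a -13.3 kcal/mol reaction energy at ωB97M-V/def2-TZVP//B3LYP-D3(BJ)/def2-SVP in the gas phase, in free energy (harmonic, 1 atm), between the separate, relaxed molecules of the two sides.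

Next come the forming bonds at the saddle point. The optimised structure has N4-C1 measuring 2.00 Å at the transition state. The forecast of 2.10 Å for N4-C1 turned out 0.10 Å too long, which counts as a hit. For the bond from the terminal nitrogen, the calculation finds N8-C6 measuring 2.28 Å. The forecast of 2.30 Å for N8-C6 turned out 0.02 Å too long, which counts as a hit. In the finished ring we read N4-C1 measuring 1.46 Å at the product end of the path and N8-C6 measuring 1.48 Å.

Lengths are one way to follow these bonds, and bond orders are another. Charges are IAO charges and bond orders are Wiberg bond orders in the IAO basis, at B3LYP-D3(BJ)/def2-SVP. The two new bonds appear as N4-C1 with a bond order of 0.42 at the transition state and N8-C6 with a bond order of 0.28. The bonds already present in the two molecules appear as C1-C6 with a bond order of 1.49 and N3-N8 with a bond order of 2.13. Now look at the motion across the saddle point: N4-C1 makes up 54% of the stretching of the two forming bonds in the imaginary mode, and N8-C6 makes up 46% of the stretching of the two forming bonds in the imaginary mode.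

Charge crosses between the molecules as well. Among the frontier orbitals of the two molecules, the gap from the HOMO of partner A to the LUMO of partner B at B3LYP-D3(BJ)/def2-SVP, 3.8 eV, is smaller than the gap from the HOMO of partner B to the LUMO of partner A at B3LYP-D3(BJ)/def2-SVP, 7.6 eV. At the saddle point, partner A has given up 0.11 e of charge at the transition state, and partner B has taken up 0.11 e of charge at the transition state. Atom by atom, the azide side runs from a charge of -0.28 e on N4 at the reactant end of the path to a charge of -0.15 e on N4 at the transition state. On the alkene side, the route runs from a charge of -0.10 e on C6 at the reactant end of the path to a charge of -0.15 e on C6 at the transition state.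

One question remains, and that is how far the bonds have come. N4-C1 has made 43% of its change in bond order, and N8-C6 has made 28% of its change in bond order. On average the two forming bonds stand at 36% of their change in bond order. The blind forecast that the transition state would be central does not hold: the saddle point is early.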